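Look first at what stands on the reacting atoms. In `CO[c:6]1o[cH:3][cH:5][cH:9]1` a methoxy group sits on C6, the ring oxygen links C6 to C3, and C3 carries a hydrogen. In `C1CC([CH:7]=[O:8])C1` C7 is the aldehyde carbon, and it bears a hydrogen, the cyclobutyl ring and O8. The step as drawn is `CO[c:6]1o[cH:3][cH:5][cH:9]1.C1CC([CH:7]=[O:8])C1>>CO[C@@:6]12O[C@@H:3]([CH:5]=[CH:9]1)[O:8][C@H:7]2C1CCC1`. The step drawn here, read from left to right, is a hetero-Diels-Alder reaction of a diene with a heterodienophile. Two bonds form, C6-C7 and C3-O8. C9-C5 rises to a double bond, C6-C9 drops to a single bond, C5-C3 drops to a single bond, and C7-O8 drops to a single bond.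

What would the climb cost? The forecaster reasoned that the furan ring had to pay out its aromatic stabilization at the transition state. The forecaster judged the aldehyde a weak electrophile with no withdrawing group on it. It thought the carbon-oxygen double bond a stronger pi system than a carbon-carbon one.

And what would the whole step pay back? The forecaster reasoned that two new sigma bonds in place of two pi bonds should release energy. It expected the lost ring delocalization and the strong carbonyl pi bond to eat into that gain. The bicyclic frame should add a further cost. Two acetal-type carbons at C6 and C3 should give some of that back.

Before any number can be trusted, its terms have to be known. The level is ωB97M-V/def2-TZVP//B3LYP-D3(BJ)/def2-SVP in the gas phase, the energies are given in electronic energy and a barrier is counted from the separated molecules, unless something else is named. How high, then, is the saddle point? The calculation arrives at a 24.9 kcal/mol barrier at ωB97M-V/def2-TZVP//B3LYP-D3(BJ)/def2-SVP in the gas phase, in electronic energy, above the separated molecules. The blind forecast of 24.0 kcal/mol for the barrier in electronic energy above the separated molecules at ωB97M-V/def2-TZVP//B3LYP-D3(BJ)/def2-SVP in the gas phase turned out 0.9 kcal/mol too low, which counts as a hit.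

Is that the number to quote, though? It leaves out the motion of the nuclei. Once zero-point energy enters, the barrier, counted from the separated molecules, rises by 1.4 kcal/mol when electronic energy with zero-point energy takes the place of electronic energy at B3LYP-D3(BJ)/def2-SVP in the gas phase. Enthalpy is the next kind to ask about, and here the step faces a 25.5 kcal/mol barrier at ωB97M-V/def2-TZVP//B3LYP-D3(BJ)/def2-SVP in the gas phase, in enthalpy, above the separated molecules.

The free energy of activation is the gap in free energy between the transition state and the separated reactants, the quantity on which a rate depends. The harmonic treatment yields a 40.0 kcal/mol barrier at ωB97M-V/def2-TZVP//B3LYP-D3(BJ)/def2-SVP in the gas phase, in free energy (harmonic, 1 atm), above the separated molecules. What happens when the low modes are treated differently? The answer is a 40.4 kcal/mol barrier at ωB97M-V/def2-TZVP//B3LYP-D3(BJ)/def2-SVP in the gas phase, in free energy (low modes after Grimme, 1 atm), above the separated molecules. Does the standard state matter as well? With the harmonic treatment the step shows a 38.1 kcal/mol barrier at ωB97M-V/def2-TZVP//B3LYP-D3(BJ)/def2-SVP in the gas phase, in free energy (harmonic, 1 M), above the separated molecules. With the low modes after Grimme it shows a 38.5 kcal/mol barrier at ωB97M-V/def2-TZVP//B3LYP-D3(BJ)/def2-SVP in the gas phase, in free energy (low modes after Grimme, 1 M), above the separated molecules.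

Where does the step lead? The path has a reaction energy of 9.5 kcal/mol at B3LYP-D3(BJ)/def2-SVP in the gas phase, in electronic energy, between the minima at the two ends of the path. It also has a reaction energy of 2.6 kcal/mol at ωB97M-V/def2-TZVP//B3LYP-D3(BJ)/def2-SVP in the gas phase, in electronic energy, between the minima at the two ends of the path. The step shows a reaction energy of -1.6 kcal/mol at ωB97M-V/def2-TZVP//B3LYP-D3(BJ)/def2-SVP in the gas phase, in electronic energy, between the separate, relaxed molecules of the two sides. The blind forecast of -7.0 kcal/mol for the reaction energy in electronic energy between the separate, relaxed molecules of the two sides at ωB97M-V/def2-TZVP//B3LYP-D3(BJ)/def2-SVP in the gas phase turned out 5.4 kcal/mol too low.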